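I begin with what the forecaster had in front of it. It had the drawn reaction: `S(C1[C@@H]([C@H]2N(C(=O)[C@@H]2[C@@H](C)O)C=1C(O)=O)C)[C@H]1C[C@@H](CS[c:7]2[c:9]([cH:10][cH:8][cH:12]n2)[O:2][C:5](C)(C)[CH:11]=[CH2:1])NC1>>[CH:12]1=[CH:8][C@H:10]([C:9]([C:7](SC[C@@H]2C[C@@H](CN2)SC2[C@H](C)[C@H]3N(C=2C(=O)O)C([C@@H]3[C@H](O)C)=O)=N1)=[O:2])[CH2:1][CH:11]=[C:5](C)C`. It had the two bonds that change and the question. It saw no number of the calculation.

I read the drawing myself. The ring is a pyridine of six atoms: C7, the nitrogen, C12, C8, C10 and C9. C7 carries the sulfur of the side chain. C9 carries O2, and O2 joins the ring to C5. C5 bears two methyl groups and C11, and C11 is doubly bonded to the terminal carbon C1. C10 bears a hydrogen.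

Now the drawn changes. C1-C10 forms. C5-O2 breaks. C11-C5 turns into a double bond. C1-C11 turns into a single bond. O2-C9 turns into a double bond. C9-C10 becomes single. The drawing shows the Claisen rearrangement of an allyl aryl ether.

Now the forecaster's reasoning, in its order. The forecaster reasoned that the barrier must pay for the loss of the ring's aromatic character. It expected the two methyl groups on C5 to weaken the breaking bond and to stabilise developing positive charge at that carbon. It thought the forming trisubstituted alkene would help too. The forecaster reasoned that the electron-poor pyridine ring should make the oxygen a better leaving partner, and that C10 should be a slightly poorer nucleophile. It argued that the sulfur on C7 should give some donation and stabilise the product.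

The forecaster pictured a transition state with ion-pair or radical-pair character. It reasoned that the tertiary carbon should let C5-O2 stretch well before the new bond forms. It expected C1-C10 to stay long, since a dearomatising attack should come late relative to cleavage and the two methyl groups should loosen the array.

Now the calculation. A neural network potential named OrbMol v2 supplied the geometries and energies. Barriers start from the starting minimum, as gas-phase electronic energy.

I take the energy first. The calculation gives a 33.9 kcal/mol barrier. The blind forecast of 31.0 kcal/mol for the barrier lies 2.9 kcal/mol under the calculated value. Next comes a 10.3 kcal/mol reaction energy, between the minima at either end. The path was followed from a single initial conformer.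

I turn to the saddle point. Bond orders are Wiberg values, computed with GFN2-xTB. The two bonds that form and break show a bond order of 0.33 for C1-C10 in the transition state and a bond order of 0.23 for C5-O2. In the ring I read a bond order of 1.20 for C9-C10, a bond order of 1.26 for C10-C8 and a bond order of 1.58 for C8-C12. At the oxygen I read a bond order of 1.48 for O2-C9. In the allyl part I read a bond order of 1.42 for C11-C5 and a bond order of 1.48 for C1-C11.

Lengths come last. The new bond shows a C1-C10 length of 1.57 Å at the product end of the path. The same bond shows C1-C10 at 2.17 Å at the transition state. The forecast of 2.45 Å for C1-C10 is 0.28 Å longer than the calculated value.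

Now the bond that breaks. I note C5-O2 of length 1.46 Å at the reactant end. The same bond shows C5-O2 measuring 2.17 Å at the saddle. The guess of 2.35 Å for C5-O2 is 0.18 Å longer than the calculated value. The potential approximates ωB97M-V in def2-TZVPD. A fit to DFT on steps of this kind lowered the energy of the saddle point by three tenths of a kcal/mol.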